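`[CH2:7]=[N+:1]=[N-:8].COC(OC)[CH:2]=[C:4](C)C>>COC(OC)[C@H:2]1[N:8]=[N:1][CH2:7][C:4]1(C)C`

`[CH2:7]=[N+:1]=[N-:8].CC(C)(C)O[CH:2]=[C:4](C)C>>CC(C)(C)O[C@H:2]1[N:8]=[N:1][CH2:7][C:4]1(C)C`

The two reactions drawn here belong to one class: read from left to right, each is a 1,3-dipolar cycloaddition of a diazo compound to an alkene.

Same in both: the diazo partner is diazomethane, with methylene carbon C7, central nitrogen N1 and terminal nitrogen N8. The alkene partner has C4 carrying two methyl groups and double-bonded to C2, and C2 carries one hydrogen plus the group that varies. For both the dimethoxymethyl member and the tert-butoxy member, the drawn bond changes are identical. C7-C4 forms and N8-C2 forms. C7-N1 drops to a single bond, and C4-C2 drops to a single bond; no bond is marked as breaking outright.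

The one change is the group on C2, an atom that takes part directly in the new N8-C2 bond. In the dimethoxymethyl member, C2 is attached to a carbon holding one hydrogen and two methoxy groups. In the tert-butoxy member, C2 is attached directly to an oxygen, and that oxygen carries a tert-butyl group.

Each product has a ring of five atoms, running C2, N8, N1, C7, C4, with the two nitrogens doubly bonded to each other. C4 keeps both methyl groups, and C2 keeps its hydrogen and the varied group.

The energies at both levels rest on the geometries optimised at B3LYP-D3(BJ)/def2-SVP; electronic energy and the gas phase apply to every barrier here; the zero of both barriers is the separated molecules; two barriers that lie 1.0 kcal/mol or less apart count as too close to call.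

The barriers at B3LYP/def2-SVP are 22.5 kcal/mol for the dimethoxymethyl member and 25.4 kcal/mol for the tert-butoxy member; the gap is 2.9 kcal/mol, and the lower barrier is the dimethoxymethyl member's.

For the dimethoxymethyl member the barrier at B3LYP-D3(BJ)/def2-SVP is 13.6 kcal/mol, for the tert-butoxy member it is 17.5 kcal/mol; between the two lies a gap of 3.9 kcal/mol, the dimethoxymethyl member being the lower.

Set against B3LYP/def2-SVP, B3LYP-D3(BJ)/def2-SVP moves the dimethoxymethyl member's barrier by -8.9 kcal/mol and the tert-butoxy member's by -7.9 kcal/mol; the tert-butoxy member's barrier less the dimethoxymethyl member's makes a gap of +2.9 kcal/mol before the change and of +3.9 kcal/mol after, a move of 1.0 kcal/mol.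

Taking the counted pairs of the class together, 144 pairs of 164 reactions, the sizes of the moves have these medians: 7.4 kcal/mol for a barrier, 0.5 kcal/mol for a gap; for eight of ten gaps the move is 1.2 kcal/mol or less; 122 of the pairs have a gap that is called at B3LYP/def2-SVP: at B3LYP-D3(BJ)/def2-SVP the order is kept in 115 of these, turned round in none and too close to call in 7; this pair is among those counted.

For a further pair of this class, take the gap at B3LYP/def2-SVP as the estimate of the gap at B3LYP-D3(BJ)/def2-SVP, usually to within 1.2 kcal/mol; a barrier by itself moves by 7.4 kcal/mol in the median, at least twice as far as a gap (0.5 kcal/mol); what is counted is what the change of level does to a pair's gap, not the error of either level.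

Here the gap moves by 1.0 kcal/mol, which is within the allowance of 1.2 kcal/mol; the order of the two holds, with the dimethoxymethyl member the lower at B3LYP/def2-SVP as at B3LYP-D3(BJ)/def2-SVP.

How often such an estimate holds was counted on some computed cases of the class; for further cases it may hold less often.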